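`C/[N+:2]([CH2-:4])=[CH:7]/[C:5](C)=O.CO[CH:9]=[CH2:6]>>CO[C@@H:9]1[C@@H:7]([C:5](C)=O)[N:2](C)[CH2:4][CH2:6]1`

`C/[N+:2]([CH2-:4])=[CH:7]/[C:5](C)=O.C[CH:9]=[CH2:6]>>C[N:2]1[CH2:4][CH2:6][C@H:9](C)[C@H:7]1[C:5](C)=O`

One class holds both reactions shown: taken from left to right as drawn, either one is a 1,3-dipolar cycloaddition of an azomethine ylide to an alkene.

The single change between the two reactions is one group on C9: the methoxy member carries a methoxy group there, and the methyl member a methyl group. On the left-hand side of each reaction stand two separate molecules. One is the same azomethine ylide in both members: N2 bears a methyl group and a positive formal charge, it is bonded to the negatively charged methylene carbon C4 and doubly bonded to C7, and C7 bears an acetyl group whose carbonyl carbon is C5. The other is an alkene, in which the terminal methylene carbon C6 is doubly bonded to C9. On the right-hand side stands one molecule with a five-membered ring of one nitrogen and four carbons. Its ring runs N2, C4, C6, C9, C7 and back to N2. In both members the new bonds are C7-C9 and C4-C6. C9-C6 drops to a single bond, and the ylide's double bond between carbon and nitrogen is gone. The formal charges on N2 and C4 are gone as well. The varied group sits on C9, an atom whose bonds change: on the left-hand side at the alkene carbon, on the right-hand side at the ring carbon bonded to C6 and C7.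

Reactants and products keep the structures optimised at B3LYP-D3(BJ)/def2-SVP, at whichever level their energy is computed; a reaction energy is, for both members, the difference between the separate, relaxed molecules of the two sides, left-hand side subtracted from right-hand side; only the level changes; the reaction energies stay electronic and in the gas phase; lower means more negative or less positive, and a lower member is named only where the two differ by more than 1.0 kcal/mol.

Taken at M06-2X/def2-TZVP, the reaction energy is -50.3 kcal/mol in the methoxy member's case and -53.5 kcal/mol in the methyl member's; the difference comes to 3.2 kcal/mol, and the lower value belongs to the methyl member.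

At ωB97M-V/def2-TZVP the reaction energy of the methoxy member is -54.4 kcal/mol and that of the methyl member -57.3 kcal/mol: a difference of 2.9 kcal/mol, and the methyl member lies lower.

On paper, the methyl member's reaction forwards and the methoxy member's backwards add up to an exchange, whose energy is the methyl member's reaction energy less the methoxy member's.

From M06-2X/def2-TZVP to ωB97M-V/def2-TZVP, -4.1 kcal/mol is the shift of the methoxy member's reaction energy and -3.8 kcal/mol that of the methyl member's; the difference reads -3.2 kcal/mol at M06-2X/def2-TZVP and -2.9 kcal/mol at ωB97M-V/def2-TZVP and so changes by 0.3 kcal/mol.

Within the class (381 counted pairs from 354 reactions), a reaction energy shifts by 4.5 kcal/mol in the median, a difference by 0.3 kcal/mol (sizes only); eight in ten differences change by 0.7 kcal/mol at most; ranking is possible at M06-2X/def2-TZVP for 293 pairs: at ωB97M-V/def2-TZVP the ranking comes out the same in 272, opposite in none, too close to call in 21; this pair was itself counted.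

In the case of one more pair from this class, estimate the difference at ωB97M-V/def2-TZVP by the one at M06-2X/def2-TZVP; eight times out of ten the two lie within 0.7 kcal/mol; the lower member stays the lower in 272 of 293 pairs that can be ranked; single reaction energies are shifted at least twice as much, 4.5 kcal/mol against 0.3 kcal/mol in the median; the 0.7 kcal/mol reflects how the differences scatter, not how accurate either level is.

This pair's own difference changes by 0.3 kcal/mol between the two settings, within the rule's 0.7 kcal/mol; and the methyl member keeps the lower reaction energy from M06-2X/def2-TZVP to ωB97M-V/def2-TZVP.

How often such an estimate holds was counted on some computed cases of the class; for further cases it may hold less often.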